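`C/C(O)=[C:1](/O)[CH:7](C)[C-:4]=[NH2+:8]`

You have two bonds to watch, C1-C4 and C1-C7, in `C/C(O)=[C:1](/O)[CH:7](C)[C-:4]=[NH2+:8]>>C/C(O)=[C:1](O)\[C:4]([NH2:8])=[CH:7]\C`: which one is made and which one is broken? In this step, as in every member of its class, a carbon-carbon bond forms, a carbon-carbon bond breaks, a carbon-carbon single bond becomes a double bond and a carbon-nitrogen double bond becomes a single bond; the members are steps that start from one molecule, all from a public data set and recomputed here. For the class it counts which bonds change and which of them share an atom, nothing else in the molecule; no member has more than 10 non-hydrogen atoms. Now look at the reactant. What do you find on C7? It bears a hydrogen and a methyl group, and it links C1 to C4. C1 is one end of a carbon-carbon double bond and bears a hydroxyl group; the other end of that double bond bears a hydroxyl group and a methyl group. And C4? It has two neighbours, C7 and N8, carries no hydrogen and has a formal negative charge. N8 is doubly bonded to C4, bears two hydrogens and has a formal positive charge, so the molecule is neutral overall. What happens to these atoms? C1-C7 breaks and C1-C4 forms, which moves the hydroxyl-bearing alkenyl group from C7 onto C4. C4-N8 drops to a single bond, and C4-C7 rises to a double bond. What is new in the product? C4 bears C1 and an amino group, and neither C4 nor N8 has a formal charge. And at the saddle point? There C1, C4 and C7 form a three-membered ring, and N8 lies outside it. Electronic energies in the gas phase, barriers from the minimum at the reactant end of the path; both levels on geometries from B3LYP-D3(BJ)/def2-SVP. This step's barrier is 21.5 kcal/mol at M06-2X/def2-TZVP and 24.2 kcal/mol at ωB97M-V/def2-TZVP: it moves by +2.7 kcal/mol. Over 137 steps of the class, computed alike, that change has a median of +2.1 kcal/mol; its middle eight tenths run from +1.2 kcal/mol to +2.8 kcal/mol: this step lies inside that span. Take the barrier at M06-2X/def2-TZVP of a next step computed alike and add the median of its class; the barrier at ωB97M-V/def2-TZVP should lie within 0.9 kcal/mol of that: eight of ten or more of the counted steps lay inside. On this step itself the barrier at M06-2X/def2-TZVP lies 2.7 kcal/mol from the one at ωB97M-V/def2-TZVP; the median added brings it to 23.6 kcal/mol, 0.6 kcal/mol away: within the allowance. This step belongs to the 137 steps counted.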